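`O=C(C(F)(F)F)[C:1]#[N+:8][S-:4].C/[CH:7]=[N:9]/c1ccccc1`

I need two new bonds: C1-C7 and S4-N9. Here is the step as drawn: `O=C(C(F)(F)F)[C:1]#[N+:8][S-:4].C/[CH:7]=[N:9]/c1ccccc1>>C[C@@H:7]1[C:1](C(=O)C(F)(F)F)=[N:8][S:4][N:9]1c1ccccc1`. The step drawn here, read from left to right, is a 1,3-dipolar cycloaddition of a nitrile sulfide to an imine. This way round is one of two ways in which these two partners could add; calculation alone does not settle which way such partners take in an experiment.

I read the left partner atom by atom. C1 carries a carbonyl group, and that carbonyl carbon carries a trifluoromethyl group. C1 is triple-bonded to N8. N8 bears a formal plus charge. S4 stands at the end of the chain and bears a formal minus charge. Now the right partner. C7 carries a methyl group and one hydrogen. C7 is double-bonded to N9. N9 carries a phenyl ring. As drawn, C1 meets C7, and S4 meets N9. I check this against the right-hand structure. The drawn product holds a five-membered ring. Its formal charges are gone. C7-N9 drops to a single bond. C1-N8 is drawn triple in the left partner and double in the product. C7 is a stereocentre in the product as drawn.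

Two things stay open: where the transition state lies, and how the two new bonds share the path. I need numbers for both. I fix the terms now. The level is B3LYP-D3(BJ)/def2-SVP in the gas phase, the energies are given in electronic energy and a barrier is counted from the complex of the two partners, unless something else is named. The bond orders are of Wiberg's kind, in the IAO basis.

With that in place, I walk the path from the reactant end. The atoms to watch are C1 and C7, then S4 and N9. Once 1% of the stretch of the path in which the bonds change lies behind, the electronic energy at B3LYP-D3(BJ)/def2-SVP in the gas phase has come to 14.0 kcal/mol above the complex of the two partners; C1-C7 measures 2.48 Å (bond order 0.07), S4-N9 measures 3.05 Å (0.04).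

Where does the transition state lie? The transition state is reached at 26% of the stretch of the path in which the bonds change. How high is that saddle point? The calculation gives a barrier of 18.7 kcal/mol at B3LYP-D3(BJ)/def2-SVP in the gas phase, in electronic energy, above the complex of the two partners. I set beside it a barrier of 21.8 kcal/mol at ωB97M-V/def2-TZVP//B3LYP-D3(BJ)/def2-SVP in the gas phase, in electronic energy, above the complex of the two partners.

How far have the bond changes come there? Judged by how far the bond changes have come at the transition state, 29% on average (under 40% early, over 60% late), the transition state is early; the per cent of the stretch says where it lies on the way, which is another measure.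

Do C1-C7 and S4-N9 change together, or one after the other? Along the path S4-N9 lags behind C1-C7. Which of the two has come further at the transition state? C1-C7 is further along than S4-N9 at the transition state. At what point of the stretch does each bond reach the middle of its change? C1-C7 reaches half of its change at 30% of the stretch of the path in which the bonds change, and S4-N9 reaches half of its change at 58% of that stretch. Along the path the bonds change in one stage.

I return to C1-C7 and S4-N9. Once 99% of the stretch of the path in which the bonds change lies behind, the electronic energy at B3LYP-D3(BJ)/def2-SVP in the gas phase has come to 12.3 kcal/mol below the complex of the two partners; C1-C7 measures 1.53 Å (bond order 0.96), S4-N9 measures 1.96 Å (0.83).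

The point at 99% of that stretch is not the path's end: its energy stands 5.5 kcal/mol above the minimum at the product end of the path. The step as a whole has a -17.8 kcal/mol reaction energy at B3LYP-D3(BJ)/def2-SVP in the gas phase, in electronic energy, between the minima at the two ends of the path. With the geometries unchanged, a better level, ωB97M-V/def2-TZVP, gives this step a reaction energy of -32.8 kcal/mol.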